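`[H]/N=[CH:1]\[C:3](C)(C)[C:2](C)=O`

C2-H1, C1-H1 and C3-C2 are the bonds to be made and broken in `[H]/N=[CH:1]\[C:3](C)(C)[C:2](C)=O>>C[C:3](C)=[C:1]=N.C[CH:2]=O`. Sorted by what happens to the bonds, this step stands with steps that start from one molecule, from two public data sets, recomputed at one level, in which likewise a carbon-hydrogen bond forms, a carbon-carbon bond breaks, a carbon-hydrogen bond breaks and a carbon-carbon single bond becomes a double bond. Of a structure only the changing bonds, and which of them have an atom in common, decide on membership; 10 non-hydrogen atoms is the largest member's size. The reactant `[H]/N=[CH:1]\[C:3](C)(C)[C:2](C)=O` is one molecule that holds an imine and a ketone, joined through a single carbon. C1 is the imine carbon: it is double-bonded to a nitrogen that bears its own hydrogen, and it carries H1 and C3. C3 is a quaternary carbon with two methyl groups, and it links C1 to C2. C2 is the ketone carbon, with its oxygen and a methyl group. Two bonds break: C1-H1 and C3-C2. The loss of C3-C2 parts the molecule into two fragments, and H1 passes from C1 to C2 in the same step. At the saddle point C1, C3, C2 and H1 form a ring of four atoms. One product is the ketenimine `C[C:3](C)=[C:1]=N`: C3-C1 rises to a double bond, so that C1 now bears C3 and the nitrogen, and C3 bears C1 and its two methyl groups. The other is acetaldehyde `C[CH:2]=O`, in which the new C2-H1 bond gives C2 a hydrogen beside its oxygen and methyl group. The two barriers told here count from the minimum at the reactant end of the path; in this class one molecule passes through the saddle point; all at B3LYP-D3(BJ)/def2-SVP in the gas phase, the geometries and harmonic frequencies too. At absolute zero the vibrations still hold energy, the zero-point energy; its change up to the saddle point corrects the electronic barrier. This step has an electronic barrier of 80.4 kcal/mol; with zero-point energy it stands at 75.9 kcal/mol: a correction of -4.5 kcal/mol. Over 270 counted steps of the class: a median correction of -3.7 kcal/mol, -5.7 kcal/mol to -2.9 kcal/mol for four in five; this step's correction lies inside that range. Taking 3.7 kcal/mol off the electronic barrier of each of these steps gave the one with zero-point energy to within 2.0 kcal/mol in at least four cases in five: the margin to keep. Here: 76.7 kcal/mol with the median correction, 75.9 kcal/mol by the calculation: 0.8 kcal/mol apart, inside the margin.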